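Which bonds change in the step `[N-:4]=[N+:2]=[O:6].CC(C)OC(=O)[CH:5]=[CH2:9]>>CC(C)OC(=O)[C@H:5]1[O:6][N:2]=[N:4][CH2:9]1`, and what does the calculation make of its two sides? The ring of atoms in which the bonds change has five members: O6, N2, N4, C9 and C5. The step drawn here, read from left to right, is a 1,3-dipolar cycloaddition of nitrous oxide to an alkene.

Two molecules stand on the left. Nitrous oxide, `[N-:4]=[N+:2]=[O:6]`, is a chain of three atoms, N4, N2 and O6, drawn with a formal negative charge on the terminal N4 and a formal positive charge on the central N2. The alkene is isopropyl acrylate, `[CH2:9]=[CH:5]C(=O)OC(C)C`; its double bond C5-C9 carries the isopropyl ester group on C5 and ends in a methylene group at C9. One molecule stands on the right, `CC(C)OC(=O)[C@@H:5]1[CH2:9][N:4]=[N:2][O:6]1`, an uncharged ring compound with the ester group on C5, which is drawn as a stereocentre. Two bonds are new on the product side. O6-C5 forms between the oxygen end of nitrous oxide and the carbon bearing the ester group, and N4-C9 forms between the terminal nitrogen and the methylene carbon. No bond is gone outright: C5-C9 drops to a single bond, and O6-N2 drops to a single bond. The formal charges on N4 and N2 are absent from the product as drawn.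

Throughout this class two molecules become one; geometries, harmonic frequencies and energies are all computed at B3LYP-D3(BJ)/def2-SVP in the gas phase; both reaction energies are differences between the separate, relaxed molecules of the two sides, product side less reactant side. A correction of +3.0 kcal/mol leads from this step's reaction energy of -4.3 kcal/mol in electronic energy to -1.3 kcal/mol with zero-point energy. Zero-point energy is what vibrations hold even at absolute zero; two molecules end as one, so free motion has turned into further vibrations, and the product side holds more zero-point energy. Across all classes, over 22,029 computed steps in which two molecules become one (none larger than 28 non-hydrogen atoms), the corrections centre on a median of +4.5 kcal/mol, with four in five between +3.4 kcal/mol and +5.6 kcal/mol; where no class is known, add 4.5 kcal/mol to the electronic reaction energy and keep a margin of 1.1 kcal/mol. That count is mostly of cycloadditions, though, and a whole class of any kind can lie outside its margin. In this class by itself 152 steps are counted: a median correction of +3.0 kcal/mol, with four in five from +2.5 kcal/mol to +3.4 kcal/mol; the step told here stands inside that range. The reaction energy with zero-point energy of a further step of this class is estimated by its electronic reaction energy plus 3.0 kcal/mol, the margin being 0.5 kcal/mol, that range's farthest reach from its median; what the margin covers is the correction's spread, not the error of a reaction energy. This step by the coarser rule: 0.2 kcal/mol, against -1.3 kcal/mol from the calculation, a gap of 1.5 kcal/mol, outside that rule's margin of 1.1 kcal/mol. With the class's median, -4.3 kcal/mol plus 3.0 kcal/mol, the estimate for this step, -1.3 kcal/mol, meets the computed value to the tenth; on this step the class's rule is the closer of the two.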